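Notes for later, one step: `C(/NC[C:6]#[CH:3])(NC[C@H]1COCC1)=C/[N+](=O)[O-].c1c(OC)ccc([N:9]=[N+:1]=[N-:4])c1>>[n:1]1[n:9]([cH:3][c:6]([n:4]1)CN/C(=C\[N+]([O-])=O)NC[C@H]1COCC1)-c1ccc(cc1)OC`

Reading the drawing: the substrate holds the alkyne, and C3 is its terminal carbon, bearing one hydrogen. C6, the inner alkyne carbon, carries a methylene group, and that methylene is bonded to an amine nitrogen. That nitrogen is bonded to a carbon-carbon double bond whose other carbon bears a nitro group. A second amine nitrogen on the same double bond is linked through a methylene group to a carbon of a five-membered ring with one oxygen. On the anisyl azide, N9 is bonded to the aromatic ring, which has a methoxy group para to it. N1 is the middle azide nitrogen and N4 the terminal one.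

As drawn, the step is a cycloaddition of an azide to a terminal alkyne that gives the 1,4-triazole.

C3-N9 and C6-N4 form. The product holds a five-membered ring with three nitrogens.

A note on terms: bond orders (Wiberg) and charges come from GFN2-xTB.

Open questions. How long are C3-N9 and C6-N4 in the transition structure, and is one shorter? What bond orders do they carry there, and what of C3-C6, N9-N1 and N1-N4? Which partner gives up charge? How high is the barrier, and where does the step finish? The origin of both geometries and energies is a neural network potential named OrbMol v2. The potential approximates ωB97M-V with def2-TZVPD. Geometries and energies both include a correction from a small network taught on similar steps at the potential's target DFT level.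

C3-N9 at the transition state, 2.12 Å, is shorter than C6-N4, 2.17 Å. Beside these stand C3-N9 at 1.35 Å in the path's last minimum and C6-N4 at 1.36 Å at the end of the path.

The new bonds carry a C3-N9 bond order of 0.25 in the transition state and a C6-N4 bond order of 0.26. The alkyne bond shows a C3-C6 bond order of 2.59. In the azide, the two nitrogen-nitrogen bonds show an N9-N1 bond order of 1.46 and an N1-N4 bond order of 2.06.

And the charge? The substrate has given up electron density at the transition state, and the anisyl azide has taken up electron density at the saddle point.

Now the energies. For these notes, gas-phase electronic energy is meant, counted from the complex of both partners. The step has a barrier that comes to 23.6 kcal/mol. Where does it finish? The calculation returns an energy of reaction of -72.0 kcal/mol, from start to end of the path. The start is one located arrangement of the partners, in one conformer, which need not be the lowest.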